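`c1ccc(/[CH:4]=[CH:1]\[O:7][CH2:8][C:3]#[CH:6])nc1`

Read the drawing from the left. C4 carries the pyridine ring and is joined by a double bond to C1. C1 bears the ether oxygen O7, and O7 carries the methylene carbon C8. C8 sits next to C3, the inner carbon of a terminal alkyne, and C6 is the end of that alkyne, with its one hydrogen. The step as drawn is `c1ccc(/[CH:4]=[CH:1]\[O:7][CH2:8][C:3]#[CH:6])nc1>>c1ccc([C@H:4]([CH:6]=[C:3]=[CH2:8])[CH:1]=[O:7])nc1`. As drawn, from left to right, this step is a propargyl Claisen-type [3,3]-sigmatropic rearrangement to an allene. The new bond C4-C6 forms and O7-C8 breaks, and the reacting atoms form a ring of six atoms at the transition state. C1-O7 and C3-C8 rise to double bonds, C1-C4 drops to a single bond, and C3-C6 drops from a triple to a double bond. The drawn product is an aldehyde with an allene on C4.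

From the structures alone, the forecaster reasoned that the pyridine ring would lose its conjugation once C4 went tetrahedral. The alkyne would also have to pay for bending toward the allene shape. The forecaster concluded that the barrier should lie somewhat above that of the plain aliphatic case. To the forecaster, the ether oxygen and the pyridine-bearing C4 would both favour a dissociative arrangement with O7-C8 already stretched. The end carbon C6 was thought to be a poor partner for early bond formation. The forecaster expected O7-C8 to break ahead of C4-C6 forming. It expected the transition state to lie centrally on the path, with both bonds partly made and partly broken. It reasoned that one cyclic transition state with no intermediate would mean a single stage.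

Now follow the path. Energies are given in electronic energy at B3LYP-D3(BJ)/def2-SVP in the gas phase, unless something else is named, and a barrier is counted from the minimum at the reactant end of the path. By bond order is meant the Wiberg bond order in the IAO basis. The two bonds to watch are C4-C6 and O7-C8. 26% into the stretch of the path in which the bonds change, the electronic energy at B3LYP-D3(BJ)/def2-SVP in the gas phase stands at 24.9 kcal/mol above the minimum at the reactant end of the path; C4-C6 is 2.44 Å long (bond order 0.15), O7-C8 is 1.75 Å long (0.62).

Where does the transition state lie? The transition state comes at 37% of the stretch of the path in which the bonds change. The blind forecast that the transition state would be central does not hold: judged by how far the bond changes have come at the transition state, 39% on average (under 40% early, over 60% late), the transition state is early; the per cent of the stretch says where it lies on the way, which is another measure.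

How high is the climb? The calculation gives a barrier of 31.9 kcal/mol in electronic energy above the minimum at the reactant end of the path at ωB97M-V/def2-TZVP//B3LYP-D3(BJ)/def2-SVP in the gas phase. The path's own energies give a barrier of 26.8 kcal/mol in electronic energy above the minimum at the reactant end of the path at B3LYP-D3(BJ)/def2-SVP in the gas phase. The blind forecast of 30.0 kcal/mol for the barrier in electronic energy above the minimum at the reactant end of the path at B3LYP-D3(BJ)/def2-SVP in the gas phase lies 3.2 kcal/mol over the calculated value.

Do the bonds change together or one after the other? At the transition state, O7-C8 is further along than C4-C6. O7-C8 reaches half of its change at 36% of the stretch of the path in which the bonds change, and C4-C6 reaches half of its change at 56% of that stretch. On the sequence, the blind forecast that O7-C8 would change before C4-C6 along the path has the numbers leaning in its favour: they put O7-C8 ahead, though not by enough on every measure for a firm call. The forecast that the path would run in one stage holds: the path has a single stage.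

Past the saddle point, the same two bonds, C4-C6 and O7-C8, come up again. 96% into the stretch of the path in which the bonds change, the electronic energy at B3LYP-D3(BJ)/def2-SVP in the gas phase stands at 3.9 kcal/mol below the minimum at the reactant end of the path; C4-C6 is 1.59 Å long (bond order 0.89), O7-C8 is 2.45 Å long (0.03). The point at 96% of that stretch is not the path's end: its energy stands 15.6 kcal/mol above the minimum at the product end of the path. The step has a -19.5 kcal/mol reaction energy in electronic energy between the minima at the two ends of the path at B3LYP-D3(BJ)/def2-SVP in the gas phase.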